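Let us start at the reactant end and put both molecules on the board. We write the step as `[CH:7]#[N+:8][NH-:3].C[C:9]#[C:2]c1cccc(C#N)c1>>C[c:9]1[cH:7][n:8][nH:3][c:2]1-c1cccc(C#N)c1`. As drawn, from left to right, this step is a 1,3-dipolar cycloaddition of a nitrile imine to an alkyne. On the left stands `[CH:7]#[N+:8][NH-:3]`, a chain of three atoms: C7 is joined to N8 by a triple bond, N8 is joined to N3 by a single bond, N8 carries the formal positive charge and N3 the formal negative one. C7 and N3 each bear one hydrogen. Beside it we draw `C[C:9]#[C:2]c1cccc(C#N)c1`, whose triple bond runs between C9 and C2: C9 bears a methyl group, and C2 bears a benzene ring with a cyano group on it. Those are the two ends of each partner, and the drawing pairs them: C7 meets C9, and N3 meets C2. Two bonds form, C7-C9 and N3-C2. On the right, `C[c:9]1[cH:7][n:8][nH:3][c:2]1-c1cccc(C#N)c1` has a ring of five atoms, C2, N3, N8, C7 and C9, with the methyl group still on C9, the benzene ring still on C2, and the hydrogens still on C7 and N3. The formal charges are gone from the right-hand side.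

The drawing leaves open the energies and the distances along the way, so we turn to the calculation. We fix our terms here: unless something else is named, barriers are counted from the complex of the two partners and given in electronic energy, in the gas phase, at B3LYP-D3(BJ)/def2-SVP. For the bonds, the bond orders are of Wiberg's kind, in the IAO basis and the charges are IAO charges.

Where does the transition state lie? The transition state is reached at 20% of the stretch of the path in which the bonds change. The reacting atoms form a ring of five atoms there. Let us keep our eyes on C7 and C9, and on N3 and C2. 20% into the stretch of the path in which the bonds change, the electronic energy at B3LYP-D3(BJ)/def2-SVP in the gas phase stands at 13.5 kcal/mol above the complex of the two partners; C7-C9 is 2.29 Å long (bond order 0.24), N3-C2 is 2.47 Å long (0.17).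

How high is the barrier? The step carries a barrier that comes to 13.5 kcal/mol above the complex of the two partners, in electronic energy at B3LYP-D3(BJ)/def2-SVP in the gas phase, and beside it stands a barrier that comes to 14.5 kcal/mol above the complex of the two partners, in electronic energy at ωB97M-V/def2-TZVP//B3LYP-D3(BJ)/def2-SVP in the gas phase.

How far have the two forming bonds come at the transition state? The two forming bonds have made 16% of their change in bond order at the transition state, on average: by that measure (under 40% early, over 60% late) it is early; where it lies on the way, in per cent of the stretch, is another measure. The path has a single stage.

We walk on along the path and look at the same four atoms, C7, C9, N3 and C2. 51% into the stretch of the path in which the bonds change, the electronic energy at B3LYP-D3(BJ)/def2-SVP in the gas phase stands at 8.8 kcal/mol below the complex of the two partners; C7-C9 is 1.80 Å long (bond order 0.80), N3-C2 is 2.17 Å long (0.55). From the point at 51% of that stretch the energy has 90.8 kcal/mol yet to fall to the minimum at the product end of the path. The step has a reaction energy of -99.6 kcal/mol between the minima at the two ends of the path, in electronic energy at B3LYP-D3(BJ)/def2-SVP in the gas phase.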